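The two reactants are `C=[C:3]=[N:2][CH2:4]C` and `N[C:7]#[CH:8]`. In the first, C3 is the central carbon of a cumulated unit: a terminal methylene group on one side, N2 on the other. N2 carries C4, and C4 bears a methyl group and the hydrogen H4. In the second, the triple bond joins C7, which carries the amino group, to the terminal carbon C8, which carries a hydrogen of its own. The product is `C=[C:3]([C:7](N)=[CH2:8])/[N:2]=[CH:4]\C`. Comparing the drawings gives the changes. C3-C7 forms and C8-H4 forms, while C4-H4 breaks. C4-N2 rises to a double bond, C3-N2 drops to a single bond, and the triple bond C7-C8 becomes a double bond. The reacting atoms H4, C4, N2, C3, C7 and C8 form a ring of six atoms at the transition state.

From the structures alone a forecaster reasoned as follows. The forecaster thought that the central carbon of the cumulated unit would be electrophilic and that the amino group would polarise the triple bond. It reasoned that the carbon-carbon bond should therefore be made long before the hydrogen moves, with opposite charges building up on the two partners. The hydrogen shift was expected to come afterwards, with the hydrogen leaving its old carbon before it binds to the new one, so the forecaster pictured a single transition state on a path that would run in two distinct stages. The forecaster argued that a transition state with so much of the carbon-carbon bond in place should lie late. The forecaster also expected the polarisation and the loss of the cumulated unit to keep the barrier well under that of an unpolarised reaction of this type.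

Two conventions are needed for following the path: by bond order is meant the Wiberg bond order in the IAO basis, by charge the IAO charge, and unless something else is named, an energy here is an electronic energy at B3LYP-D3(BJ)/def2-SVP in the gas phase, and a barrier is counted from the complex of the two partners. At the reactant end of the path the things to look at are the distances from H4 to C8 and from C3 to C7, and the state of the bond that still ties H4 to C4: 1% into the stretch of the path in which the bonds change, the electronic energy at B3LYP-D3(BJ)/def2-SVP in the gas phase stands at 18.6 kcal/mol above the complex of the two partners; C8-H4 is 1.93 Å long (bond order 0.05), C3-C7 is 2.56 Å long (0.05), C4-H4 is 1.10 Å long (0.87). The next question is where the top of the profile lies and how high it is. The saddle point of the path stands for a barrier of 31.3 kcal/mol in electronic energy above the complex of the two partners at B3LYP-D3(BJ)/def2-SVP in the gas phase. A single-point energy on the same geometry yields a barrier of 37.2 kcal/mol in electronic energy above the complex of the two partners at ωB97M-V/def2-TZVP//B3LYP-D3(BJ)/def2-SVP in the gas phase. On the height, the blind forecast of 22.0 kcal/mol for the barrier in electronic energy above the complex of the two partners at B3LYP-D3(BJ)/def2-SVP in the gas phase lies 9.3 kcal/mol under the calculated value. As to where the summit stands among the bond changes, the blind forecast that the transition state would be late does not hold: judged by how far the bond changes have come, the transition state is early. How are the three bonds spread over the path? The forecast that the path would run in two stages does not hold: the path runs in one stage. For the two bonds to hydrogen in particular, the forecast that C4-H4 would change before C8-H4 along the path stays open: the calculation does not settle it. What remains is the product end, where H4 is to be sought on C8 and the two carbon skeletons are joined: 100% into the stretch of the path in which the bonds change, the electronic energy at B3LYP-D3(BJ)/def2-SVP in the gas phase stands at 27.8 kcal/mol below the complex of the two partners; C8-H4 is 1.08 Å long (bond order 0.93), C3-C7 is 1.65 Å long (0.93), C4-H4 is 1.98 Å long (0.03).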